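Notes to self on the acetyl shift in `C[C:8](=O)/[C:6]([OH:9])=[C:2](\C)N`, going to `[H]/[O+:9]=[C-:6]\[C:2](C)(N)[C:8](C)=O`.

Start with what sits where. C6 carries the hydroxyl oxygen O9 and the acetyl carbon C8, and it is double-bonded to C2. C2 carries a methyl group and an amino group. C8 is the carbonyl carbon of the acetyl group, with its own methyl. In the product C8 is attached to C2, which then has four substituents: methyl, amino, acetyl and C6. C6 is left with only two neighbours, C2 and O9, and is drawn with a negative formal charge next to a positively charged O9 that still holds its hydrogen.

The bookkeeping is short. C8-C2 forms. C6-C8 breaks. C6-C2 drops to a single bond, and C6-O9 rises to a double bond. The three atoms C6, C2 and C8 make up the ring of the transition state.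

Now what one would expect from the structures alone. The forecaster pictured C8 bridging C6 and C2 at once, so that the shift would run in a single event with no intermediate. The forecaster reasoned that the product gives up the conjugation of the reactant and creates a divalent carbon, so the step should cost a lot of energy. It reasoned that the reverse shift should need almost no activation, so the barrier was expected to sit only a little above the reaction energy. The forecaster inferred that a step so costly should have a product-like, late transition state. The forecaster thought the acetyl group would have to lift off C6 before leaning onto C2, so that C6-C8 should change ahead of C8-C2.

Now along the path, with two conventions fixed beforehand. On energies: unless something else is named, an energy here is an electronic energy at B3LYP-D3(BJ)/def2-SVP in the gas phase, and a barrier is counted from the minimum at the reactant end of the path. On bonding: bond orders are Wiberg bond orders in the IAO basis.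

Look at the acetyl carbon and its two partners near the reactant end: 25% into the stretch of the path in which the bonds change, the electronic energy at B3LYP-D3(BJ)/def2-SVP in the gas phase stands at 25.6 kcal/mol above the minimum at the reactant end of the path; C8-C2 is 2.36 Å long (bond order 0.07), C6-C8 is 1.49 Å long (1.00).

Next, where is the top? The calculation gives a barrier of 70.0 kcal/mol in electronic energy above the minimum at the reactant end of the path at B3LYP-D3(BJ)/def2-SVP in the gas phase. Beside it, on the same geometry, the calculation gives a barrier of 67.0 kcal/mol in electronic energy above the minimum at the reactant end of the path at ωB97M-V/def2-TZVP//B3LYP-D3(BJ)/def2-SVP in the gas phase. On the height: the blind forecast of 55.0 kcal/mol for the barrier in electronic energy above the minimum at the reactant end of the path at B3LYP-D3(BJ)/def2-SVP in the gas phase came out 15.0 kcal/mol too low.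

As for its place on the path, the transition state lies at 81% of the stretch of the path in which the bonds change. How do the two bonds of C8 compare at that spot? According to the calculation, C6-C8 and C8-C2 are about equally far along at the transition state. On the character of the transition state: the blind forecast that the transition state would be late does not hold: judged by how far the bond changes have come, the transition state is central.

Then the sequence. The calculation shows that C6-C8 is half changed at 77% of the stretch of the path in which the bonds change, and that C8-C2 is half changed at 78% of that stretch. On the sequence: the blind forecast that C6-C8 would change before C8-C2 along the path does not hold: along the path C6-C8 and C8-C2 change together.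

On the number of stages: the forecast that the path would run in one stage holds: along the path the bonds change in one stage.

Finally, look at the same three atoms close to the product end: 98% into the stretch of the path in which the bonds change, the electronic energy at B3LYP-D3(BJ)/def2-SVP in the gas phase stands at 60.7 kcal/mol above the minimum at the reactant end of the path; C8-C2 is 1.61 Å long (bond order 0.85), C6-C8 is 2.21 Å long (0.08). At this level, the drop from the top to this point shows that the reverse shift needs more activation than the forecaster expected.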